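The forecaster thought on seeing `C(OC)(C1C[C@H]([C@H](O)[C@@H](C=1)[OH:2])C)=O.c1c(cc[n+:4]([C:6](C)=O)c1)N(C)C.O=C(C)[O-:5]>>O(C(C1C[C@H]([C@H](O)[C@@H](C=1)[O:2][C:6](=O)C)C)=O)C.CC([OH:5])=O.c1cc(cc[n:4]1)N(C)C` that the hydroxyl oxygen O2 should attack the carbonyl carbon C6 of the acetyl dimethylaminopyridinium, while the acetate should pull H2 off that same group. The step is an acyl transfer from an acyl pyridinium ion to an alcohol, with a carboxylate taking the proton. Read off the drawing, O2-C6 forms, H2-O5 forms, C6-N4 breaks and O2-H2 breaks. O2 stands on a ring carbon of the substrate next to the alkene, and the second hydroxyl group of that ring appears unchanged in the product. The formal positive charge of the acetyl dimethylaminopyridinium is drawn on N4, and the formal negative charge of the acetate on O5.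

The forecaster was shown the structures, the changing bonds, the method and what was asked, but no number. The forecaster pictured the reactants as a tightly bound ion pair, heavily stabilised by charge attraction. It reasoned that moving the acetate towards H2 and O2 towards C6 should cost some of that attraction. It argued that charge should be neutralised in the step, and that the acyl pyridinium should be a very strong electrophile. The dimethylamino group was thought to temper that electrophilicity and to make the pyridine a somewhat poorer leaving group. The forecaster reasoned that the neighbouring ring hydroxyl group and the electron-poor alkene should slightly reduce the nucleophilicity of O2, and that the secondary centre should add a modest cost. The forecaster judged the barrier from that balance. The forecaster argued that an alcohol should be less acidic than acetic acid, which alone would argue for a late transfer of H2. It reasoned that O2 should gain oxonium character on bonding to C6 and so become much more acidic. The forecaster concluded that H2 should stand about equally between O2 and O5 in the transition state, close to shared.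

OrbMol v2 (a neural network potential) yielded the energies and structures. The potential approximates ωB97M-V with def2-TZVPD. Every electronic energy includes a correction from a small network trained on similar steps at the potential's target DFT level. Barriers count from the minimum on the reactant side, as gas-phase electronic energy; in that minimum the molecules lie together as a single complex. For the step as drawn, the calculation yields a barrier that comes to 9.1 kcal/mol. The blind guess of 11.0 kcal/mol for the barrier turned out 1.9 kcal/mol too high. The computed step has a -14.7 kcal/mol reaction energy between the minima at either end, where the products remain together as one complex. The barrier is counted from one arrangement and conformer of the partners, and a lower one may exist.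

Now the geometry around the acyl carbon. The bond between the alcohol oxygen and C6 appears with O2-C6 measuring 1.37 Å in the path's last minimum and O2-C6 at 2.01 Å at the saddle. The bond to the pyridine nitrogen appears with C6-N4 of length 1.46 Å at the reactant end and C6-N4 at 1.52 Å at the saddle. The bond orders are Wiberg's, computed with GFN2-xTB. Those two bonds carry an O2-C6 bond order of 0.30 at the saddle point and a C6-N4 bond order of 0.84. The two bonds of the proton carry an O2-H2 bond order of 0.29 and an H2-O5 bond order of 0.54.

The lengths around the proton remain. The hydroxyl group of the substrate has an O2-H2 separation of 1.00 Å at the start of the path, and the same bond shows O2-H2 of length 1.31 Å at the transition state. The forecast of 1.19 Å for O2-H2 turned out 0.12 Å too short. For the new bond to the acetate oxygen, the calculation shows H2-O5 of length 0.98 Å at the product end and H2-O5 at 1.12 Å in the transition structure. The guess of 1.23 Å for H2-O5 lay 0.11 Å too long. Zero-point energy is left out of the electronic energies, while a hydrogen moves in this step. At the end of this path the pyridine has left the carbon; a shallow tetrahedral adduct on the way is not ruled out at the reference level.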